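Bonds to account for in `N#Cc1cc[nH:7]c(=[S:5])c1.[OH2:3]>>N#Cc1cc[n:7]c([SH:5])c1.[OH2:3]`: H7-O3 and S5-H3 form, H7-N7 and O3-H3 break. That makes four bonds for one saddle point. N7 carries H7 on the left and stands bare on the right; S5 stands bare on the left and carries the former H3 on the right. The water oxygen O3 hands over H3 and takes up H7, so one water goes in and one water comes out, with a different hydrogen on it. The step drawn here, read from left to right, is a tautomerisation by a 1,3-proton shift over one relay molecule.

Note to self: one saddle point, several numbers that all go by the name of its barrier. How high is it, then, and in which kind of energy? How far does the figure move from one kind to the next, and from one level to another on the same geometries? And where does the step end up?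

Start with the plain case. The setting, unless another is named: electronic energy, ωB97M-V/def2-TZVP//B3LYP-D3(BJ)/ma-def2-SVP (with p functions on hydrogen), a conductor-like polarizable continuum model of water; a barrier is measured from the separated molecules; the geometries were optimised in that medium too. Here the calculation gives a barrier of 11.5 kcal/mol above the separated molecules, in electronic energy at ωB97M-V/def2-TZVP//B3LYP-D3(BJ)/ma-def2-SVP (with p functions on hydrogen) in a conductor-like polarizable continuum model of water.

Now the ladder of energies. Zero-point energy is the next rung, and the saddle point stands at a barrier of 9.4 kcal/mol above the separated molecules, in electronic energy with zero-point energy at ωB97M-V/def2-TZVP//B3LYP-D3(BJ)/ma-def2-SVP (with p functions on hydrogen) in a conductor-like polarizable continuum model of water. The enthalpy of activation is the difference in enthalpy between the saddle point and the reactants, that is, electronic energy plus the zero-point and thermal terms. This step has a barrier of 8.1 kcal/mol above the separated molecules, in enthalpy at ωB97M-V/def2-TZVP//B3LYP-D3(BJ)/ma-def2-SVP (with p functions on hydrogen) in a conductor-like polarizable continuum model of water.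

On the next rung, the computed figure is a barrier of 19.0 kcal/mol above the separated molecules, in free energy (harmonic, 1 atm) at ωB97M-V/def2-TZVP//B3LYP-D3(BJ)/ma-def2-SVP (with p functions on hydrogen) in a conductor-like polarizable continuum model of water. What does the treatment of the low modes do to it? Here the step shows a barrier of 19.3 kcal/mol above the separated molecules, in free energy (low modes after Grimme, 1 atm) at ωB97M-V/def2-TZVP//B3LYP-D3(BJ)/ma-def2-SVP (with p functions on hydrogen) in a conductor-like polarizable continuum model of water. The standard state is the remaining rung. Back with the harmonic modes, the step has a barrier of 17.1 kcal/mol above the separated molecules, in free energy (harmonic, 1 M) at ωB97M-V/def2-TZVP//B3LYP-D3(BJ)/ma-def2-SVP (with p functions on hydrogen) in a conductor-like polarizable continuum model of water. The other low-mode treatment on that standard state gives a barrier of 17.4 kcal/mol above the separated molecules, in free energy (low modes after Grimme, 1 M) at ωB97M-V/def2-TZVP//B3LYP-D3(BJ)/ma-def2-SVP (with p functions on hydrogen) in a conductor-like polarizable continuum model of water.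

Now the level of theory: how far does the method move the electronic number? Keeping the structures of the saddle point and of the minima on both sides as B3LYP-D3(BJ)/ma-def2-SVP (with p functions on hydrogen) gave them, the barrier in electronic energy above the separated molecules in a conductor-like polarizable continuum model of water is 10.7 kcal/mol at B3LYP-D3(BJ)/ma-def2-SVP (with p functions on hydrogen), 10.7 kcal/mol at B3LYP-D3(BJ)/def2-TZVP, 11.5 kcal/mol at M06-2X/def2-TZVP and 11.5 kcal/mol at ωB97M-V/def2-TZVP.

Where does the step lead? The step ends with a reaction energy between the minima at the two ends of the path, in electronic energy at ωB97M-V/def2-TZVP//B3LYP-D3(BJ)/ma-def2-SVP (with p functions on hydrogen) in a conductor-like polarizable continuum model of water that comes to 6.9 kcal/mol. The same path has a reaction energy between the minima at the two ends of the path, in electronic energy at B3LYP-D3(BJ)/ma-def2-SVP (with p functions on hydrogen) in a conductor-like polarizable continuum model of water that comes to 9.2 kcal/mol.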